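Look at what sits on the reacting atoms in `[H]/[N:2]=[CH:5]/N.O[CH2:6][CH3:4]>>O[CH:6]=[CH2:4].N[CH2:5][NH2:2]`: in formamidine, C5 carries a hydrogen and an amino group, and N2, doubly bonded to C5, carries a hydrogen of its own; in ethanol, C6 carries the hydroxyl group and H6, and its neighbour C4 is the methyl carbon, with H4 among its three hydrogens. What changes in this step is this: a carbon-hydrogen bond forms, a hydrogen-nitrogen bond forms, two carbon-hydrogen bonds break, a carbon-carbon single bond becomes a double bond and a carbon-nitrogen double bond becomes a single bond; the class of this step holds steps that start from two molecules, taken from a public data set and computed anew, that share one pattern of such changes with it. For the class it counts which bonds change and which of them share an atom, nothing else in the molecules; no member has more than 9 non-hydrogen atoms. Where do you find the two hydrogens going? H6 passes from C6 to C5: H6-C6 breaks and C5-H6 forms. H4 passes from C4 to N2: H4-C4 breaks and N2-H4 forms. And what becomes of the bonds between the heavy atoms? C6-C4 rises to a double bond, and C5-N2 drops to a single bond. At the saddle point, you can count a ring of six reacting atoms. What is new in the products? Ethenol has its double bond, with C6 bearing the hydroxyl group and one hydrogen and C4 bearing two hydrogens; methanediamine has C5 bearing two hydrogens between two amino groups, and N2, bearing H4, is now one of those amino groups. The geometries come from B3LYP-D3(BJ)/def2-SVP; the barriers, electronic energies in the gas phase, count from the separated molecules. At M06-2X/def2-TZVP this step's barrier is 55.9 kcal/mol, at ωB97M-V/def2-TZVP 56.5 kcal/mol: a move by +0.6 kcal/mol. Over 54 steps of the class, computed alike, that change has a median of +1.1 kcal/mol; its middle eight tenths run from +0.3 kcal/mol to +1.8 kcal/mol: this step lies inside that span. What carries over to a next step computed alike is the barrier at M06-2X/def2-TZVP plus the class's median, with an allowance of 0.8 kcal/mol, as an estimate of the barrier at ωB97M-V/def2-TZVP: the sum lay that near in eight of ten or more of the steps counted. Left as it stands, this step's 55.9 kcal/mol at M06-2X/def2-TZVP lies 0.6 kcal/mol from its barrier at ωB97M-V/def2-TZVP; the class's median added gives a sum of 57.0 kcal/mol, 0.5 kcal/mol away: within the allowance. The 54 steps counted include this step.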